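`CO[CH:4]=[C:3]=O.CC(C(C)C)=[C:2]=[O:7]`

Start with the groups. C4 carries a methoxy group and one hydrogen, and it is doubly bonded to C3, the central carbon of the first ketene. C2 is the central carbon of the second ketene, doubly bonded to O7 and to a carbon bearing a methyl and an isopropyl group. As drawn: `CO[CH:4]=[C:3]=O.CC(C(C)C)=[C:2]=[O:7]>>CO[C@H:4]1[C:3](=O)[O:7]/[C:2]1=C(/C)C(C)C`. Two bonds form, C4-C2 and C3-O7. C4-C3 drops to a single bond, and so does C2-O7. The product is a four-membered lactone ring with an exocyclic double bond to the carbon bearing the methyl and isopropyl groups.

The step drawn here, read from left to right, is a [2+2] cycloaddition of two ketenes to a 4-alkylidene beta-lactone (the diketene type).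

The forecaster reasoned that the methoxy group would make C4 the attacking end, with C2 as the electrophilic site, but it mistook the cause: C4 is the nucleophilic end because of the ketene's own oxygen, not the methoxy group. The forecaster expected that donor group to ease the climb, while it thought the two alkyl groups would push the other way. The forecaster expected a downhill step since two pi bonds go for two new single bonds; it also expected the four-membered ring to eat into that gain.

Convention for these notes: barriers are counted from the separated molecules; unless something else is named they are given in electronic energy, in the gas phase, at ωB97M-V/def2-TZVP//B3LYP-D3(BJ)/def2-SVP. This step has a barrier in electronic energy above the separated molecules at ωB97M-V/def2-TZVP//B3LYP-D3(BJ)/def2-SVP in the gas phase that comes to 15.8 kcal/mol. On the height of the climb, the blind forecast of 24.0 kcal/mol for the barrier in electronic energy above the separated molecules at ωB97M-V/def2-TZVP//B3LYP-D3(BJ)/def2-SVP in the gas phase was 8.2 kcal/mol too high.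

Now the same saddle point, one kind of energy at a time. First comes a barrier in electronic energy with zero-point energy above the separated molecules at ωB97M-V/def2-TZVP//B3LYP-D3(BJ)/def2-SVP in the gas phase that comes to 17.0 kcal/mol. Next is a barrier in enthalpy above the separated molecules at ωB97M-V/def2-TZVP//B3LYP-D3(BJ)/def2-SVP in the gas phase that comes to 16.5 kcal/mol. After that comes a barrier in free energy (harmonic, 1 atm) above the separated molecules at ωB97M-V/def2-TZVP//B3LYP-D3(BJ)/def2-SVP in the gas phase that comes to 29.9 kcal/mol. Its partner at the other standard state is a barrier in free energy (harmonic, 1 M) above the separated molecules at ωB97M-V/def2-TZVP//B3LYP-D3(BJ)/def2-SVP in the gas phase that comes to 28.0 kcal/mol.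

The treatment of low modes after Grimme gives each vibration an entropy between that of a harmonic oscillator and that of a free rotor, the softer vibrations lying closer to the rotor, while zero-point energy and enthalpy stay harmonic. That treatment yields a barrier in free energy (low modes after Grimme, 1 atm) above the separated molecules at ωB97M-V/def2-TZVP//B3LYP-D3(BJ)/def2-SVP in the gas phase that comes to 30.5 kcal/mol. Its counterpart at the other standard state is a barrier in free energy (low modes after Grimme, 1 M) above the separated molecules at ωB97M-V/def2-TZVP//B3LYP-D3(BJ)/def2-SVP in the gas phase that comes to 28.6 kcal/mol.

Next, keep the geometries and change the method. The barrier in electronic energy above the separated molecules in the gas phase, always with the saddle point and the minima on both sides as optimised at B3LYP-D3(BJ)/def2-SVP, comes to 12.4 kcal/mol at B3LYP-D3(BJ)/def2-SVP, 16.7 kcal/mol at B3LYP/6-31G(d), 15.9 kcal/mol at ωB97X-D/def2-SVP and 15.8 kcal/mol at ωB97M-V/def2-TZVP. Two shifts against the geometry's own level go in the notes. In electronic energy in the gas phase, the change from B3LYP-D3(BJ)/def2-SVP to B3LYP/6-31G(d)//B3LYP-D3(BJ)/def2-SVP raises the barrier, counted from the separated molecules, by 4.4 kcal/mol. In electronic energy in the gas phase, the change from B3LYP-D3(BJ)/def2-SVP to ωB97X-D/def2-SVP//B3LYP-D3(BJ)/def2-SVP raises the barrier, counted from the separated molecules, by 3.6 kcal/mol.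

Continuum solvent comes last. Going from the gas phase to a conductor-like polarizable continuum model of toluene at B3LYP-D3(BJ)/def2-SVP, in electronic energy, moves the barrier, counted from the separated molecules, by 0.3 kcal/mol, which counts as about the same. Going from the gas phase to the SMD (solvation model based on density) continuum model of toluene at B3LYP-D3(BJ)/def2-SVP, in electronic energy, moves the barrier, counted from the separated molecules, by 0.2 kcal/mol, which counts as about the same. Going from the gas phase to a conductor-like polarizable continuum model of acetonitrile at B3LYP-D3(BJ)/def2-SVP, in electronic energy, moves the barrier, counted from the separated molecules, by 0.5 kcal/mol, which counts as about the same. Going from the gas phase to the SMD (solvation model based on density) continuum model of acetonitrile at B3LYP-D3(BJ)/def2-SVP, in electronic energy, moves the barrier, counted from the separated molecules, by 0.1 kcal/mol, which counts as about the same.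

Where the step leads is the lactone. The calculation's answer for the two sides is a reaction energy in electronic energy between the separate, relaxed molecules of the two sides at ωB97M-V/def2-TZVP//B3LYP-D3(BJ)/def2-SVP in the gas phase that comes to -41.8 kcal/mol. Another count of the same step is a reaction energy in electronic energy between the minima at the two ends of the path at ωB97M-V/def2-TZVP//B3LYP-D3(BJ)/def2-SVP in the gas phase that comes to -39.5 kcal/mol. Its companion is a reaction energy in electronic energy between the minima at the two ends of the path at B3LYP-D3(BJ)/def2-SVP in the gas phase that comes to -36.2 kcal/mol. On the balance of the whole step, the blind forecast of -24.0 kcal/mol for the reaction energy in electronic energy between the separate, relaxed molecules of the two sides at ωB97M-V/def2-TZVP//B3LYP-D3(BJ)/def2-SVP in the gas phase was 17.8 kcal/mol too high.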